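`COC(=O)[C:6]([C:8](C(OC)OC)=[CH2:1])=[N+:9]=[N-:7]`

Bonds to make and break here: C1-N7 is the one to make, and going by the drawing, nothing gets cut outright: `COC(=O)[C:6]([C:8](C(OC)OC)=[CH2:1])=[N+:9]=[N-:7]>>COC(=O)[C:6]1=[C:8](C(OC)OC)[CH2:1][N:7]=[N:9]1`. As drawn, from left to right, this step is a 1,5-electrocyclisation of a vinyldiazo compound to a 3H-pyrazole.

Left side: an open-chain diazo ester with an alkene attached. C6 is the diazo carbon. It carries the methyl ester group and is double-bonded to N9, and N9 is bonded to the terminal N7, with a formal plus on N9 and a formal minus on N7. C6 also holds C8, which bears a dimethoxymethyl group, whose carbon has two methoxy groups and one hydrogen. C8 is double-bonded to C1, a methylene end with two hydrogens.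

Right side: a neutral molecule with a five-membered ring, two of its members nitrogen. Round that ring: C6, C8, C1, N7, N9, back to C6. The new C1-N7 bond joins the two ends of the chain, the methylene end to the terminal nitrogen. N7 has no substituent on the left; on the right, C1 is its single-bond partner. C1-C8 drops to a single bond. C8-C6 rises to a double bond. In the product, N7 is double-bonded to N9, and N9 is single-bonded to C6.

The comparison is of electronic energies in the gas phase; the geometries come from B3LYP-D3(BJ)/def2-SVP and stay the same at both levels; a reaction energy is the difference between the reactant and the product, each at its lowest located minimum. This step's reaction energy is -4.1 kcal/mol at M06-2X/def2-TZVP and -8.3 kcal/mol at ωB97M-V/def2-TZVP: a shift of -4.2 kcal/mol. Within the class, over 97 counted steps, the shift has a median of -3.8 kcal/mol, eight of ten from -4.5 kcal/mol to -3.5 kcal/mol; among those counted, this step lies inside that span. As to a further step of the class, take 3.8 kcal/mol off the value at M06-2X/def2-TZVP, and the result estimates its reaction energy at ωB97M-V/def2-TZVP; the margin is 0.7 kcal/mol (how far the span above reaches from its median); it is the shift's spread that the margin measures: how near either level comes to the true value is another matter. Worked on this step, -4.1 kcal/mol less 3.8 kcal/mol makes -7.9 kcal/mol; the value computed at ωB97M-V/def2-TZVP is -8.3 kcal/mol; 0.4 kcal/mol apart, inside the margin.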